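Start with the drawn structures. Propene, `C[CH:6]=[CH2:8]`, has a methyl group on C6 and a plain methylene end at C8. Its partner, `O=[C:7]1NC[C:2]1=O`, is a ring of four atoms in which two carbonyl carbons sit side by side: C7 carries an oxygen and is joined to the ring nitrogen, while C2 carries an oxygen and is joined to the ring methylene group. The product, `C[CH:6]1[C:7](=O)NC[C:2](=O)[CH2:8]1`, is a ring of six atoms.

Reading from one side of the arrow to the other, the alkene slots in between the two carbonyl carbons. C6-C7 forms, C8-C2 forms, and C7-C2 breaks. The bond C6-C8 drops to a single bond. The methyl-bearing carbon thus ends up next to the amide carbonyl, and the methylene end next to the ketone. At the saddle point the reacting atoms C6, C7, C2 and C8 form a ring of four atoms.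

How high is the climb for cutting a carbon-carbon bond and making two new ones in the same step? And how does the answer read when other levels are applied to the same optimised structures?

A word on conventions: the level is B3LYP-D3(BJ)/def2-SVP in the gas phase and the energies are given in electronic energy, unless something else is named; a barrier is counted from the separated molecules.

For this insertion the calculation finds a barrier of 38.9 kcal/mol in electronic energy above the separated molecules at B3LYP-D3(BJ)/def2-SVP in the gas phase.

Next comes a single point, which yields a barrier of 41.0 kcal/mol in electronic energy above the separated molecules at M06-2X/def2-TZVP//B3LYP-D3(BJ)/def2-SVP in the gas phase. Set against the geometry's own level, going from B3LYP-D3(BJ)/def2-SVP to M06-2X/def2-TZVP//B3LYP-D3(BJ)/def2-SVP, in electronic energy in the gas phase, raises the barrier, counted from the separated molecules, by 2.1 kcal/mol.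

The remaining single point returns a barrier of 42.2 kcal/mol in electronic energy above the separated molecules at ωB97M-V/def2-TZVP//B3LYP-D3(BJ)/def2-SVP in the gas phase. Here, going from B3LYP-D3(BJ)/def2-SVP to ωB97M-V/def2-TZVP//B3LYP-D3(BJ)/def2-SVP, in electronic energy in the gas phase, raises the barrier, counted from the separated molecules, by 3.3 kcal/mol.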